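`N[C@H:7]1[CH:6]=[CH:8][CH2:3]1`

An amino group and one hydrogen sit on C7 of the molecule on the left, and next to C7 stands a plain methylene carbon, C3: `N[C@H:7]1[CH:6]=[CH:8][CH2:3]1>>N/[CH:7]=[CH:6]\[CH:8]=[CH2:3]`. The step drawn here, read from left to right, is an electrocyclic ring opening of a cyclobutene.

Take the reactant as drawn. The ring has four carbons: going round, C7, C6, C8 and C3, with C3 bonded back to C7. C7 is the one stereocentre in the molecule. The amino group is the one substituent on the ring, and its nitrogen stands outside the ring, bonded to C7 alone. C3 carries two hydrogens. C6 and C8 carry one hydrogen each and share the one double bond of the ring.

Now read across the arrow, bond by bond. C7-C3 breaks, and that single bond is the one lost outright. It joins the carbon with the amino group to the methylene carbon. C7-C6 rises to a double bond. C8-C3 rises to a double bond. C6-C8 drops to a single bond. The bond from C7 to nitrogen is drawn the same on both sides, and every carbon keeps the hydrogens it began with.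

What is new on the right is an open chain with two double bonds and no ring. The amino group now stands on a doubly bonded carbon that bears one hydrogen, and C3 has become a methylene end. C7 has lost its stereocentre, and the product is drawn with the amino group and C8 on the same side of the new double bond at C7.

On geometries from B3LYP-D3(BJ)/def2-SVP throughout: electronic energies in the gas phase, with barriers from the reactant at its lowest located minimum. +0.4 kcal/mol: by so much this step's barrier moves from M06-2X/def2-TZVP, 40.9 kcal/mol, to ωB97M-V/def2-TZVP, 41.3 kcal/mol. In its class, 208 steps computed alike, the same change comes to +0.3 kcal/mol in the median and to between 0.0 kcal/mol and +0.9 kcal/mol in eight of ten: this step lies inside that span. Between M06-2X/def2-TZVP and ωB97M-V/def2-TZVP the class's median move is small, +0.3 kcal/mol: on a next step of this class computed alike it is the allowance that counts: 0.6 kcal/mol around the barrier at M06-2X/def2-TZVP with the median added, as in eight of ten or more of these steps. On this step itself 40.9 kcal/mol with the median added gives 41.2 kcal/mol, 0.1 kcal/mol from the 41.3 kcal/mol at ωB97M-V/def2-TZVP: within that allowance.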